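I start with the drawing and nothing else.

`Cl[C:1]1=[CH:3]C[CH:7]=[CH:4]1.COC(OC)/[CH:8]=[N:6]/C>>COC(OC)[C@@H:8]1[C@H:3]2C[C@H:7]([CH:4]=[C:1]2Cl)[N:6]1C`

On the left stands a ring of five carbons. Chlorine sits on C1. C3 is bonded to C1, and C4 is bonded to C1 on the other side. C7 is bonded to C4. C3, C4 and C7 each carry one hydrogen. A methylene carbon links C3 and C7, and that closes the ring. C3-C1 and C4-C7 are drawn double. The second molecule has a drawn double bond too, C8-N6. C8 carries the dimethoxymethyl group. N6 carries a methyl group.

Now the right side. C3 is bonded to C8 there, and C7 is bonded to N6. So two bonds form: C3-C8 and C7-N6. C3-C1 drops to a single bond. C4-C7 drops to a single bond. C8-N6 drops to a single bond. C1-C4 rises to a double bond. Chlorine stays on C1.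

As drawn, from left to right, this step is a hetero-Diels-Alder reaction of a diene with a heterodienophile.

At the saddle point the reacting atoms form a ring of six atoms. Its shape is endo, with dimethoxymethyl as the reference group. I note where that geometry comes from: the saddle point and the minima on both sides were optimised at B3LYP-D3(BJ)/def2-SVP. Every other level here is a single point on those geometries.

So what is open? How high is this saddle point? What does each other level do to that number? And what happens to the reaction energy from level to level? I need a convention before I touch any of these.

Unless something else is named, an energy here is an electronic energy at B3LYP-D3(BJ)/def2-SVP in the gas phase and a barrier is counted from the separated molecules.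

I take the shifts before the barriers themselves, level by level. Here is the opening shift. In electronic energy in the gas phase, the change from B3LYP-D3(BJ)/def2-SVP to M06-2X/def2-TZVP//B3LYP-D3(BJ)/def2-SVP raises the barrier, counted from the separated molecules, by 5.7 kcal/mol. I keep that and move on to the second shift. In electronic energy in the gas phase, the change from B3LYP-D3(BJ)/def2-SVP to PBE0-D3(BJ)/def2-TZVP//B3LYP-D3(BJ)/def2-SVP raises the barrier, counted from the separated molecules, by 2.4 kcal/mol. One level remains. In electronic energy in the gas phase, the change from B3LYP-D3(BJ)/def2-SVP to ωB97M-V/def2-TZVP//B3LYP-D3(BJ)/def2-SVP raises the barrier, counted from the separated molecules, by 5.9 kcal/mol.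

Those are differences, and I still want the barriers themselves, in the same order of levels. Level after level on the same structures (the saddle point and the minima on both sides, from B3LYP-D3(BJ)/def2-SVP), the barrier in electronic energy above the separated molecules in the gas phase reads 17.2 kcal/mol at B3LYP-D3(BJ)/def2-SVP, 22.9 kcal/mol at M06-2X/def2-TZVP, 19.6 kcal/mol at PBE0-D3(BJ)/def2-TZVP and 23.1 kcal/mol at ωB97M-V/def2-TZVP.

Now the other end of the path, with C3-C8 and C7-N6 in place in the product.

I begin with the geometry's own level, where the step has a reaction energy that comes to -21.2 kcal/mol between the separate, relaxed molecules of the two sides, in electronic energy at B3LYP-D3(BJ)/def2-SVP in the gas phase. Next in the same order stands a reaction energy that comes to -19.2 kcal/mol between the separate, relaxed molecules of the two sides, in electronic energy at M06-2X/def2-TZVP//B3LYP-D3(BJ)/def2-SVP in the gas phase. Then I write down a reaction energy that comes to -22.5 kcal/mol between the separate, relaxed molecules of the two sides, in electronic energy at PBE0-D3(BJ)/def2-TZVP//B3LYP-D3(BJ)/def2-SVP in the gas phase. My final entry is a reaction energy that comes to -21.6 kcal/mol between the separate, relaxed molecules of the two sides, in electronic energy at ωB97M-V/def2-TZVP//B3LYP-D3(BJ)/def2-SVP in the gas phase.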